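`C[N+:3](C)([O-:1])[CH2:7][C:5]#[C:4]c1cc(F)cc(F)c1`

One group differs between the two structures, and I start there: the group on C4. In one member it is 3,5-difluorophenyl, in the other cyclopentyl. Nothing else changes. I write both out. The 3,5-difluorophenyl member runs as `C[N+:3](C)([O-:1])[CH2:7][C:5]#[C:4]c1cc(F)cc(F)c1>>C[N:3](C)[O:1][C:4](c1cc(F)cc(F)c1)=[C:5]=[CH2:7]`. The cyclopentyl member runs as `C[N+:3](C)([O-:1])[CH2:7][C:5]#[C:4]C1CCCC1>>C[N:3](C)[O:1][C:4](C1CCCC1)=[C:5]=[CH2:7]`.

Now I read the drawings. The cyclopentyl group is a saturated ring of five carbons. The 3,5-difluorophenyl group is a benzene ring of six carbons carrying two fluorine atoms. N3 bears a positive formal charge and O1 a negative one. C7 links N3 to the triple bond C5-C4. C4-O1 forms. C7-N3 breaks. O1 stays on N3 from start to end. C5-C7 gains double-bond character, and C4-C5 is drawn double in the product.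

Where does the varied group sit? Directly on C4, an atom that gains a bond. C7, the atom that loses its bond to N3, lies two bonds away from C4, through C5. I commit to that map and write down what is open. What does this one group do to the barrier? How far has the bond at C4 come at the transition state? And where does each step end?

I begin with the barrier. For all the energies here, energies are given in electronic energy at ωB97M-V/def2-TZVP//B3LYP-D3(BJ)/def2-SVP in the gas phase and a barrier is counted from the reactant at its lowest located minimum, unless something else is named. In the calculation, from the cyclopentyl member to the 3,5-difluorophenyl member the barrier in electronic energy above the reactant at its lowest located minimum at ωB97M-V/def2-TZVP//B3LYP-D3(BJ)/def2-SVP in the gas phase goes down by 1.4 kcal/mol, from 22.5 kcal/mol to 21.1 kcal/mol.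

Now I look inside each transition state. For the bonds, the charges are IAO charges and the bond orders are of Wiberg's kind, in the IAO basis, at B3LYP-D3(BJ)/def2-SVP. My next question goes to C4-O1, the bond on the atom that carries the group. Has it come as far as C7-N3, the bond at the other end of the chain? I take the fluorinated member now, and there C7-N3 is further along than C4-O1 at the transition state of the 3,5-difluorophenyl member. Turning to the saturated ring, I find that C7-N3 is further along than C4-O1 at the transition state of the cyclopentyl member.

How far along the path do the two saddle points stand? In the calculation, the transition state is early in both members.

What about the charges on the reacting atoms, and how evenly the bonds change? I set the two members side by side, and the two members are about the same in the mean share of their change in bond order that the two forming and breaking bonds have made, the charge on C4, the charge on C7, the charge on N3, the charge on O1 and the synchronicity, all at the transition state.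

I move on to the end of the step, where O1 is bound to C4 and N3 has left C7. For the two products, the reaction energy in electronic energy between the reactant and the product, each at its lowest located minimum at ωB97M-V/def2-TZVP//B3LYP-D3(BJ)/def2-SVP in the gas phase for the 3,5-difluorophenyl member, -14.6 kcal/mol, is lower than that for the cyclopentyl member, -13.4 kcal/mol.

One comparison is left, at the level of the geometries themselves. There the barrier in electronic energy above the reactant at its lowest located minimum at B3LYP-D3(BJ)/def2-SVP in the gas phase for the 3,5-difluorophenyl member, 11.8 kcal/mol, is lower than that for the cyclopentyl member, 13.1 kcal/mol.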